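The reactant `COC/[CH:8]=[CH:9]/[O:7][CH2:6][CH:5]=[CH2:2]` is an allyl vinyl ether with O7 at its centre. On one side of O7 stands C9, which bears a hydrogen and is double-bonded to C8. C8 carries a hydrogen and the methoxymethyl group, whose ether oxygen is not among the reacting atoms. On the other side O7 is joined to the methylene carbon C6, and C6 is bonded to C5, which is double-bonded to the methylene end C2. The chain of C6, C5 and C2 carries no substituent, and no ring ties the two halves together. The reacting atoms run in a chain from C8 through C9, O7, C6 and C5 to C2. C8-C2 forms and O7-C6 breaks. In the same step C9-O7 rises to a double bond, C6-C5 rises to a double bond, C8-C9 drops to a single bond and C5-C2 drops to a single bond. The whole change is `COC/[CH:8]=[CH:9]/[O:7][CH2:6][CH:5]=[CH2:2]>>COC[C@H:8]([CH2:2][CH:5]=[CH2:6])[CH:9]=[O:7]`, and the product `[CH2:6]=[CH:5][CH2:2][C@H:8]([CH:9]=[O:7])COC` holds an aldehyde group at C9 and a terminal double bond between C5 and C6. C8 then bears four different groups: a hydrogen, the methoxymethyl group, the aldehyde carbon C9 and the methylene carbon C2. Both paths make and break exactly these bonds, and in both the reacting atoms form a ring of six atoms at the transition state. What separates them is the shape of that ring: a boat on one path, a chair on the other.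

From the structures the forecaster reasoned that the boat would suffer from eclipsing along the forming bond. The forecaster argued that repulsion would arise between the two fragments held face to face in the boat. The forecaster thought that the methoxymethyl group on C8 could sit pseudo-equatorial in the chair without penalty. The forecaster judged that no ring constraint would force the fragments together. It reasoned that any contact between the ether oxygen and the allyl fragment would be repulsive and would raise the boat further. The forecaster expected that the chair path would have the lower barrier. The forecaster judged that the single substituent would place the gap a little below the largest values for open-chain cases. Energies are given in electronic energy at ωB97M-V/def2-TZVP//B3LYP-D3(BJ)/def2-SVP in the gas phase, unless something else is named, and a barrier is counted from the reactant at its lowest located minimum. On the order of the two barriers, the blind forecast that the chair path would have the lower barrier holds: the barrier in electronic energy above the reactant at its lowest located minimum at ωB97M-V/def2-TZVP//B3LYP-D3(BJ)/def2-SVP in the gas phase on the chair path, 32.6 kcal/mol, is lower than that on the boat path, 36.9 kcal/mol. The blind forecast of 6.0 kcal/mol for the gap by which the chair path would lie below the other, both barriers taken in electronic energy above the reactant at its lowest located minimum at ωB97M-V/def2-TZVP//B3LYP-D3(BJ)/def2-SVP in the gas phase, came out 1.7 kcal/mol too large, which counts as a hit.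

The chair path is favoured over the boat path, of the paths computed, and the barrier in electronic energy above the reactant at its lowest located minimum at ωB97M-V/def2-TZVP//B3LYP-D3(BJ)/def2-SVP in the gas phase of the boat path lies 4.3 kcal/mol above that of the chair path. Attention now turns to the saddle points themselves. The bond orders are of Wiberg's kind, in the IAO basis and the charges are IAO charges, at B3LYP-D3(BJ)/def2-SVP. The bonds to ask about are C8-C2 and O7-C6. At the boat transition state, C8-C2 is less advanced than O7-C6. Turning to the other shape, O7-C6 is further along than C8-C2 at the chair transition state. Another measure of the two saddle points is synchronicity: the synchronicity at the boat transition state, 0.62, is smaller than that at the chair transition state, 0.74. Position along the path is the next question, and the transition state is central in both paths. Set side by side, the two paths are about the same in the mean share of their change in bond order that the two forming and breaking bonds have made, the charge on C8, the charge on O7, the charge on C6 and the charge on C2, all at the transition state. Both paths end in `C=CC[C@H](C=O)COC`, and the reaction energy in electronic energy between the separate, relaxed molecules of the two sides at ωB97M-V/def2-TZVP//B3LYP-D3(BJ)/def2-SVP in the gas phase on the chair path, -17.7 kcal/mol, and that on the boat path, -17.7 kcal/mol, are about the same. A second pair of barriers stands beside the first: the barrier in electronic energy above the reactant at its lowest located minimum at B3LYP-D3(BJ)/def2-SVP in the gas phase on the boat path, 30.2 kcal/mol, is higher than that on the chair path, 27.4 kcal/mol.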